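Which groups sit on or next to the reacting atoms of `CC(=O)C[S:2][O:3][CH2:8][C:9]#[CH:5]>>CC(=O)C[S@:2]([CH:5]=[C:9]=[CH2:8])=[O:3]`? On the left, S2 holds two single bonds. One goes to a methylene carbon that carries an acetyl group, and the other goes to O3. O3 is joined to C8, a methylene carbon, and C8 is joined to C9, the inner carbon of a triple bond. The outer carbon of that triple bond, C5, bears one hydrogen.

As drawn, from left to right, this step is a [2,3]-sigmatropic rearrangement of a propargylic sulfenate to an allenyl sulfoxide.

Which bonds are made and which are lost? One bond forms and one breaks. C5-S2 forms, joining the outer carbon of the triple bond to sulfur. C8-O3 breaks, so the oxygen is parted from its methylene carbon. The acetyl group and the methylene carbon that holds it to sulfur take part in neither change.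

What becomes of the bonds between these two sites? Three change their order as drawn. C9-C8 rises to a double bond. O3-S2 rises to a double bond. C5-C9, a triple bond on the left, is a double bond on the right.

How are the reacting atoms linked at the saddle point? They form a ring of five atoms, running S2, O3, C8, C9, C5 and back to S2.

What is new in the product? An allenyl group now stands on sulfur through C5, and its far end, C8, is a methylene carbon with two hydrogens. S2 now bears a doubly bonded oxygen and is drawn with a defined configuration.

Counted from the reactant at its lowest located minimum: electronic energies, gas phase, geometries from B3LYP-D3(BJ)/def2-SVP throughout. This step's barrier reads 22.6 kcal/mol at B3LYP-D3(BJ)/def2-SVP and 17.1 kcal/mol at B3LYP-D3(BJ)/def2-TZVP, a move by -5.5 kcal/mol. For that change the class's median is -5.2 kcal/mol over 65 steps computed alike; eight of ten lie between -6.0 kcal/mol and -4.3 kcal/mol; this step lies inside that span. The barrier at B3LYP-D3(BJ)/def2-SVP with the class's median added came within 0.9 kcal/mol of the barrier at B3LYP-D3(BJ)/def2-TZVP in eight of ten or more of these steps: allow for as much on a next step of the class. On this step itself 22.6 kcal/mol with the median added gives 17.4 kcal/mol, 0.3 kcal/mol from the 17.1 kcal/mol at B3LYP-D3(BJ)/def2-TZVP: within that allowance; taken as it is, the barrier at B3LYP-D3(BJ)/def2-SVP misses that at B3LYP-D3(BJ)/def2-TZVP by 5.5 kcal/mol; this step is one of the 65 steps counted.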